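Question: in the step `[H]/N=[C:3]([C:7](C)=O)\[CH:5]=[CH:1]\O>>C[C:7](=O)[CH:1](O)[CH:5]=[C:3]=N`, how high is the barrier, how long are the two changing bonds to C7 at the transition state, and where along the path does the saddle point lie?

On seeing the structures, the forecaster thought of an acyl shift across a chain of three carbon atoms. The drawn structures show the following. In `[H]/N=[C:3]([C:7](C)=O)\[CH:5]=[CH:1]\O` the acetyl carbon C7 is bonded to the imine carbon C3, and C3 is joined through C5 to C1, the carbon that bears the hydroxyl group. In `C[C:7](=O)[CH:1](O)[CH:5]=[C:3]=N` C7 sits on C1. C7-C1 forms and C7-C3 breaks. C3-C5 rises to a double bond, and C1-C5 drops to a single bond. The reacting atoms C7, C3, C5 and C1 form a ring of four atoms at the transition state.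

The forecaster reasoned that the acetyl carbon would slide from one end of the chain to the other in a single event. It thought that the carbonyl group on C7 could help to bridge the two ends. The forecaster argued that the reactant would give up a conjugated chain running from the enol oxygen into the ketone, and that the product would get a cumulated carbon-nitrogen unit and an isolated ketone in exchange. The forecaster concluded that the step should cost energy, and that the transition state should therefore be late. The new bond was expected to be fairly well developed and the old one substantially stretched. For a migration through four centres the forecaster pictured two long partial bonds, and it expected the forming one to be somewhat shorter than the breaking one. The barrier was expected to be high, since the forecaster counted the lost conjugation, the effort of bridging the chain and the energetic cost of the step.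

Now the geometry. In the reactant minimum the optimised structure has C7-C3 at 1.53 Å at the reactant end of the path. At the saddle point the new contact appears as C7-C1 at 1.83 Å at the transition state. The forecast of 2.00 Å for C7-C1 was 0.17 Å too long. The departing bond is found as C7-C3 at 1.80 Å. On this second distance, the forecast of 2.15 Å for C7-C3 was 0.35 Å too long.

Next, the energy. As a convention, energies are given in electronic energy at B3LYP-D3(BJ)/def2-SVP in the gas phase, unless something else is named, and a barrier is counted from the minimum at the reactant end of the path. The climb comes out as an 81.2 kcal/mol barrier in electronic energy above the minimum at the reactant end of the path at B3LYP-D3(BJ)/def2-SVP in the gas phase. The blind forecast of 38.0 kcal/mol for the barrier in electronic energy above the minimum at the reactant end of the path at B3LYP-D3(BJ)/def2-SVP in the gas phase was 43.2 kcal/mol too low.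

What remains is the place of the saddle point on the path. For what comes next, the bond orders are of Wiberg's kind, in the IAO basis and the charges are IAO charges. In the calculation, C7-C1 has made 53% of its change in bond order at the transition state, and C7-C3 has made 47% of its change in bond order. As to the position, the blind forecast that the transition state would be late does not hold: the saddle point is central.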